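What has to happen to the bonds in `CC[N:4](/[CH:7]=[N:8]/c1cccc([N+](=O)[O-])c1)[C:3](C)=O>>CC/[N:4]=[CH:7]/[N:8](c1cccc([N+](=O)[O-])c1)[C:3](C)=O`, and how high is the barrier of this step?

C3-N8 has to form, and C3-N4 has to break. The step drawn here, read from left to right, is a 1,3-shift of an acyl group between the two nitrogens of an amidine. Take the reactant, `CC[N:4](/[CH:7]=[N:8]/c1cccc([N+](=O)[O-])c1)[C:3](C)=O`, and read it outward from N4. N4 is a nitrogen with three neighbours: the carbon of an ethyl group, the carbonyl carbon C3, and C7. C3 is the centre of the acetyl group: besides N4 it bears a methyl group and a doubly bonded oxygen. C7 is a carbon with one hydrogen, joined to N4 by a single bond and to N8 by a double bond. N8 has two neighbours, C7 and a benzene ring, and that ring carries a nitro group meta to N8. The three atoms N4, C7 and N8 form the amidine unit, with the acetyl group on N4 at one end and the aryl group on N8 at the other.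

The product, `CC/[N:4]=[CH:7]/[N:8]([C:3](C)=O)c1cccc([N+](=O)[O-])c1`, is an isomer of the reactant, with one molecule on each side of the arrow. Its new bond is C3-N8, which puts the acetyl group on N8. N4-C7 rises to a double bond, and C7-N8 drops to a single bond. N4 now has two neighbours, the ethyl carbon and C7, and N8 has three: C7, C3 and the benzene ring.

Measured from the reactant at its lowest located minimum, the two barriers share one level, B3LYP-D3(BJ)/def2-SVP, which also gave geometries and harmonic frequencies; the gas counts as ideal, 1 atm, 298.15 K; in this class one molecule passes through the saddle point. Zero-point energy, thermal enthalpy and entropy all change on the way up; the first two changes, and minus the temperature times the third, make the electronic barrier a free energy of activation. The correction of -2.5 kcal/mol carries this step's electronic barrier, 39.1 kcal/mol, to the barrier in free energy, 36.6 kcal/mol. -0.5 kcal/mol is the entropy term by itself: translation and nearly all rotation of the single molecule carry through to the saddle point unchanged. Four in five of 86 counted steps of the class show a correction from -2.3 kcal/mol to -0.7 kcal/mol, median -1.4 kcal/mol; this step's correction lies under that range. To estimate a further step of this class, take 1.4 kcal/mol off its electronic barrier and expect to be within 0.9 kcal/mol, as for at least four in five counted steps. The rule's answer for this step is 37.7 kcal/mol, the calculated barrier 36.6 kcal/mol; they part by 1.1 kcal/mol: outside the margin.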